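Let us put `[H]/N=[C:3](/C)[C@H:5](O)[C@@H:6](N)[OH:1]` on the board and begin where the forecaster began. The forecaster thought of a shift through four centres, with the hydroxyl oxygen passing from one carbon to another while the chain splits. The forecaster reasoned that a cyclic array of this size would be costly, and that stretching two sigma bonds at once would keep the barrier large. It reasoned further that the amino group should steady positive charge on the carbon that gives up the oxygen. The forecaster argued that the imine carbon would take up the incoming oxygen readily, and that such separation of charge should take something off the cost. For the geometry, the forecaster pictured the migrating oxygen roughly midway between its old and its new carbon. It expected the old bond to be somewhat more stretched than the new bond would be closed. The forecaster judged that breaking and making would be roughly in balance, so the saddle point should lie near the middle of the path.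

Now we read the drawing for ourselves. O1 is the hydroxyl oxygen on C6, and C6 also carries the amino group. C5 is the neighbour, with a hydroxyl group of its own, and C5 is joined to the imine carbon C3, which bears the methyl group. On the product side we have `N/[CH:6]=[CH:5]/O` and `[H]/N=[C:3](/C)[OH:1]`. One bond, C3-O1, forms. Two bonds, C5-C3 and C6-O1, break. C5-C6 rises to a double bond. The reacting atoms C3, C5, C6 and O1 form a ring of four atoms at the transition state.

We start with the oxygen's new contact. The optimised saddle point has a C3-O1 distance of 1.63 Å at the transition state, and in the separated iminol we find a C3-O1 distance of 1.36 Å at the product end of the path. On this contact, the blind forecast of 1.95 Å for C3-O1 at the transition state was 0.32 Å too long.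

Then the bond that the oxygen leaves. It begins as a C6-O1 distance of 1.42 Å at the reactant end of the path, and the calculation finds a C6-O1 distance of 2.14 Å at the transition state. The forecast of 2.05 Å for C6-O1 was 0.09 Å too short, which counts as a hit.

The carbon-carbon bond of the chain comes next on our board. We see a C5-C3 distance of 1.53 Å at the reactant end of the path, beside a C5-C3 distance of 1.67 Å at the transition state.

Lengths are one measure, and we want to know how far each bond has come. A word on terms: by bond order is meant the Wiberg bond order in the IAO basis, by charge the IAO charge, at B3LYP-D3(BJ)/def2-SVP. For the oxygen's two bonds, C3-O1 stands at 59% of its change in bond order at the transition state, and C6-O1 stands at 76% of its change in bond order. For the chain, C5-C3 stands at 22% of its change in bond order. Set side by side, the bond order of C6-O1 at the transition state, 0.23, is smaller than that of C5-C3, 0.75. As for the sequence, along the path C6-O1 changes before C5-C3, and along the path C5-C3 lags behind C3-O1. The developing double bond shows a C5-C6 bond order of 1.08 at the transition state. For the whole event, along the path the bonds change in one stage, and we note a synchronicity of 0.71 at the transition state.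

Let us also look at the charges of the two atoms that meet. O1 carries a charge of -0.54 e on O1 at the reactant end of the path and then a charge of -0.62 e on O1 at the transition state. C3 carries a charge of 0.16 e on C3 at the reactant end of the path and then a charge of 0.30 e on C3 at the transition state.

Where on the path does the saddle point stand? Over the set, the three forming and breaking bonds have made 52% of their change in bond order on average. The blind forecast that the transition state would be central holds: this is a central transition state.

What remains is the height. Before any energy goes on the board, the convention: what follows is electronic energy at M06-2X/def2-TZVP on geometries from B3LYP-D3(BJ)/def2-SVP in the gas phase wherever nothing else is named, with each barrier counted from the minimum at the reactant end of the path. Between the ends of the path the computed result is a reaction energy in electronic energy between the minima at the two ends of the path at M06-2X/def2-TZVP//B3LYP-D3(BJ)/def2-SVP in the gas phase that comes to 11.5 kcal/mol. For the climb to the four-membered saddle point we write a barrier in electronic energy above the minimum at the reactant end of the path at M06-2X/def2-TZVP//B3LYP-D3(BJ)/def2-SVP in the gas phase that comes to 67.0 kcal/mol. Regarding that height, the blind forecast of 44.0 kcal/mol for the barrier in electronic energy above the minimum at the reactant end of the path at M06-2X/def2-TZVP//B3LYP-D3(BJ)/def2-SVP in the gas phase was 23.0 kcal/mol too low.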